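`O=c1o[cH:9][cH:8][c:2](-c2ccccc2)[cH:1]1.CO[C:3]#[CH:7]>>CO[C:3]1=[CH:7][C@@H:1]2C(=O)O[C@H:9]1[CH:8]=[C:2]2c1ccccc1`

`O=c1o[cH:9][cH:8][c:2](-c2ccccc2)[cH:1]1.FC(F)(F)[C:3]#[CH:7]>>O=C1O[C@H:9]2[CH:8]=[C:2](c3ccccc3)[C@@H:1]1[CH:7]=[C:3]2C(F)(F)F`

As drawn, from left to right, either reaction is a Diels-Alder reaction of a 2-pyrone with an alkyne.

The methoxy member and the trifluoromethyl member both start from the same pyrone: a six-membered ring of five carbons and one oxygen, with the carbonyl carbon bonded to the ring oxygen and a phenyl group on C2. Reading round the ring from the carbonyl carbon, the atoms are C1, C2, C8, C9 and then the ring oxygen. C1, C2, C8 and C9 make up the diene. Its two ends are C1, next to the carbonyl carbon, and C9, next to the ring oxygen. The partner in both members is a terminal alkyne, with a hydrogen on C7 and a substituent on C3. Two bonds form, the same two in both members: C1-C7 and C9-C3. No bond breaks as drawn. C1-C2 and C8-C9 drop to single bonds, C2-C8 rises to a double bond, and the triple bond C7-C3 becomes a double bond. The one group that is changed stands on C3: a methoxy group, bonded through its oxygen, in the methoxy member, and a trifluoromethyl group, bonded through its carbon, in the trifluoromethyl member. C3 is itself a reacting atom, the one that gains the new bond to C9. The product of each member is a bicyclic lactone. C1 and C9 are its bridgeheads, linked by three bridges of two atoms each: the ester unit, C2-C8 with the phenyl group on C2, and C7-C3 with the changed group on C3.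

Both media are asked on one set of geometries, optimised in the gas phase; which barrier is the lower is said only for gaps over 1.0 kcal/mol; the two barriers have one kind of zero: the separated molecules; every barrier below is an electronic energy at B3LYP-D3(BJ)/def2-SVP. In the gas phase one finds a barrier of 17.9 kcal/mol for the methoxy member and of 14.2 kcal/mol for the trifluoromethyl member; the trifluoromethyl member's is the lower by 3.7 kcal/mol. In a conductor-like polarizable continuum model of toluene, the methoxy member has a barrier of 18.8 kcal/mol and the trifluoromethyl member one of 14.7 kcal/mol, a gap of 4.1 kcal/mol with the trifluoromethyl member as the lower. The change from the gas phase to the conductor-like model of toluene moves the methoxy member's barrier by +0.9 kcal/mol and the trifluoromethyl member's by +0.5 kcal/mol; taken as the trifluoromethyl member's barrier less the methoxy member's, the gap is -3.7 kcal/mol in the gas phase and -4.1 kcal/mol in the conductor-like model of toluene, a move of 0.4 kcal/mol. Among 533 counted pairs that 315 reactions of the class form, the median size of a barrier's move is 0.7 kcal/mol, that of a gap's move 0.2 kcal/mol; 0.5 kcal/mol or less holds for eight of ten gaps; counted over the 344 pairs whose gap is called in the gas phase: the same order in the conductor-like model of toluene in 320, the other order in none, too close to call in 24; the count holds this pair too. When a further pair of the class is taken up, the gap in the conductor-like model of toluene is estimated as the gap in the gas phase, plus or minus 0.5 kcal/mol in eight cases of ten; a single barrier is another matter: its median move, 0.7 kcal/mol, is at least twice the gap's, 0.2 kcal/mol; the 0.5 kcal/mol comes from the spread of the gaps' moves and holds nothing of the error of the continuum model. With 0.4 kcal/mol, the move of this pair's gap lies within the 0.5 kcal/mol that eight of ten keep; the order of the two holds, with the trifluoromethyl member the lower in the gas phase as in the conductor-like model of toluene.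

How often such an estimate holds was counted on some computed cases of the class; for further cases it may hold less often.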